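Two groups flank the short chain of `C[C:8](=[O:3])[O:5][CH2:7][CH2:1]c1ncco1`: an acetate at one end and an oxazole ring at the other. The step as drawn is `C[C:8](=[O:3])[O:5][CH2:7][CH2:1]c1ncco1>>C[C:8]([OH:3])=[O:5].c1coc([CH:1]=[CH2:7])n1`. The step drawn here, read from left to right, is an ester pyrolysis (syn elimination of an acid from a carboxylic or carbonic ester).

The chain is made of two methylene carbons, C7 and C1. C7 carries the ester oxygen O5, and C1 is bonded to the ring carbon that lies between the ring nitrogen and the ring oxygen. C1 bears two hydrogens, and H1 is the one that leaves it. On the acid side, O5 is bonded to the carbonyl carbon C8, which also bears a methyl group and the double-bonded oxygen O3. The oxazole ring has five atoms and is drawn the same on both sides of the arrow; none of its bonds is among those that change, and the methyl group on C8 is also left as it is.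

Two bonds break, H1-C1 and C7-O5, and one forms, H1-O3. At the saddle point the reacting atoms H1, C1, C7, O5, C8 and O3 form a ring of six atoms. C1-C7 rises to a double bond, which gives `[CH2:7]=[CH:1]c1ncco1`: the oxazole ring now carries a vinyl group, with one hydrogen on C1 and two on C7. O5-C8 rises to a double bond and C8-O3 drops to a single bond, which gives acetic acid, `C[C:8](=[O:5])[OH:3]`, with the former H1 now on O3.

Electronic energies in the gas phase, barriers from the reactant at its lowest located minimum; both levels on geometries from B3LYP-D3(BJ)/def2-SVP. This step's barrier is 47.6 kcal/mol at M06-2X/def2-TZVP and 46.5 kcal/mol at ωB97M-V/def2-TZVP: it moves by -1.1 kcal/mol. In its class, 151 steps computed alike, the same change comes to -2.5 kcal/mol in the median and to between -2.8 kcal/mol and -1.5 kcal/mol in eight of ten: this step lies over the upper end of that span. In eight of ten or more of these steps the class's median, added to the barrier at M06-2X/def2-TZVP, gave the barrier at ωB97M-V/def2-TZVP to within 1.0 kcal/mol: on a next step of the class computed alike allow for that much. For this step the sum did not come within the allowance: 45.1 kcal/mol, 1.4 kcal/mol from its barrier at ωB97M-V/def2-TZVP; without the median added the miss is 1.1 kcal/mol; this step is one of the 151 steps counted.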